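`C=C/[CH:1]=[CH:9]\[CH:6]=[CH:8]/[CH2:5]C(OC)OC`

Exam question: with H5-C1 to be made and H5-C5 to be broken in `C=C/[CH:1]=[CH:9]\[CH:6]=[CH:8]/[CH2:5]C(OC)OC>>C=C[CH2:1]/[CH:9]=[CH:6]\[CH:8]=[CH:5]\C(OC)OC`, what else changes along the chain, and how high is the barrier of the step?

The step drawn here, read from left to right, is a [1,5]-sigmatropic hydrogen shift.

The reactant is an open chain of eight carbons with three conjugated carbon-carbon double bonds and no ring. At one end stands a vinyl group, whose inner carbon is joined to C1. C1 carries one hydrogen. From C1 the chain runs on through C9, C6 and C8 to C5. C1 and C9 share a double bond, drawn cis. C9 and C6 share a single bond. C6 and C8 share a double bond, also drawn cis. C5 is a saturated methylene carbon bearing H5, a second hydrogen and a dimethoxymethyl group, whose central carbon holds two methoxy groups.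

H5 leaves C5 and is taken up by C1, at the other end of the five-carbon stretch C5, C8, C6, C9, C1. No carbon-carbon bond forms or breaks. Along the stretch, C5-C8 rises to a double bond and C6-C9 rises to a double bond, while C8-C6 drops to a single bond and C9-C1 drops to a single bond. The double bond of the vinyl group is drawn unchanged on both sides.

New in the product is a conjugated diene running from C9 to C5, with C9-C6 drawn cis and C5-C8 drawn trans. C1 is now a methylene carbon bearing the former H5, a second hydrogen, the vinyl group and C9. C5 now bears one hydrogen and the dimethoxymethyl group.

Both barriers are electronic energies in the gas phase, counted from the reactant at its lowest located minimum, on geometries from B3LYP-D3(BJ)/def2-SVP.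

Between B3LYP-D3(BJ)/def2-SVP and B3LYP-D3(BJ)/def2-TZVP this step's barrier moves by +1.5 kcal/mol: from 39.3 kcal/mol to 40.8 kcal/mol.

Over 502 steps of the class, computed alike, that change has a median of +1.4 kcal/mol; its middle eight tenths run from +0.7 kcal/mol to +1.9 kcal/mol: this step lies inside that span.

Add the class's median to a barrier at B3LYP-D3(BJ)/def2-SVP: in eight of ten or more of these steps the sum lay within 0.7 kcal/mol of the barrier at B3LYP-D3(BJ)/def2-TZVP; on a next step of the class allow for as much.

This step's own sum, 40.7 kcal/mol, misses its barrier at B3LYP-D3(BJ)/def2-TZVP by 0.1 kcal/mol: within the allowance.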